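`O=C(C(F)(F)F)/[CH:2]=[S+:4]/[O-:8].CC(C)(C)[C:7]#[CH:9]`

Two new bonds have to be made, C2-C7 and O8-C9, and the step as drawn is `O=C(C(F)(F)F)/[CH:2]=[S+:4]/[O-:8].CC(C)(C)[C:7]#[CH:9]>>CC(C)(C)[C:7]1=[CH:9][O:8][S:4][C@H:2]1C(=O)C(F)(F)F`. No pair of atoms comes apart in the drawing. C2-S4 drops to a single bond. C7-C9 is a triple bond in the alkyne and a double bond in the product. S4 carries a formal plus and O8 a formal minus in the sulfine, and both are neutral in the product. C2 bears a hydrogen and the carbonyl group with the trifluoromethyl group on it. C7 bears the tert-butyl group, and C9 bears a hydrogen. The product has a ring of five atoms: C2, S4, O8, C9 and C7.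

As drawn, from left to right, this step is a 1,3-dipolar cycloaddition of a sulfine (a thiocarbonyl oxide) to an alkyne. This sulfine has two forms, and this step starts from the one with the larger group on carbon across from the oxygen; its barrier and reaction energy count from that form alone.

The saddle point and the minima on both sides were optimised at B3LYP-D3(BJ)/def2-SVP. At the saddle point the reacting atoms form a ring of five atoms, and the carbonyl group on C2 is s-trans. Every other level here is a single point on those geometries. Things to pin down for later: how high is this saddle point at each level, what reaction energy does each level give, and how far does each barrier sit from the one at the geometry's own level?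

Unless something else is named, barriers are counted from the separated molecules and given in electronic energy, in the gas phase, at B3LYP-D3(BJ)/def2-SVP.

The calculation at the geometry's own level has a barrier of 12.1 kcal/mol in electronic energy above the separated molecules at B3LYP-D3(BJ)/def2-SVP in the gas phase. Same functional, other basis set: on those geometries the calculation has a barrier of 11.2 kcal/mol in electronic energy above the separated molecules at B3LYP-D3(BJ)/6-31G(d)//B3LYP-D3(BJ)/def2-SVP in the gas phase. With another functional and another basis set, on the same geometries, the calculation has a barrier of 18.6 kcal/mol in electronic energy above the separated molecules at M06-2X/6-311+G(d,p)//B3LYP-D3(BJ)/def2-SVP in the gas phase. Now a pair of levels that share one functional and differ in basis set. One member has a barrier of 21.5 kcal/mol in electronic energy above the separated molecules at ωB97X-D/6-311+G(d,p)//B3LYP-D3(BJ)/def2-SVP in the gas phase. Its partner has a barrier of 27.4 kcal/mol in electronic energy above the separated molecules at ωB97X-D/def2-TZVP//B3LYP-D3(BJ)/def2-SVP in the gas phase. The remaining single point has a barrier of 24.9 kcal/mol in electronic energy above the separated molecules at ωB97M-V/def2-TZVP//B3LYP-D3(BJ)/def2-SVP in the gas phase.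

Now the reaction energies, in the same order. The geometry's own level has a reaction energy that comes to -63.2 kcal/mol in electronic energy between the separate, relaxed molecules of the two sides at B3LYP-D3(BJ)/def2-SVP in the gas phase, and the swap of basis set has a reaction energy that comes to -61.5 kcal/mol in electronic energy between the separate, relaxed molecules of the two sides at B3LYP-D3(BJ)/6-31G(d)//B3LYP-D3(BJ)/def2-SVP in the gas phase. The third single point in my notes has a reaction energy that comes to -62.3 kcal/mol in electronic energy between the separate, relaxed molecules of the two sides at M06-2X/6-311+G(d,p)//B3LYP-D3(BJ)/def2-SVP in the gas phase. The pair has a reaction energy that comes to -59.5 kcal/mol in electronic energy between the separate, relaxed molecules of the two sides at ωB97X-D/6-311+G(d,p)//B3LYP-D3(BJ)/def2-SVP in the gas phase and a reaction energy that comes to -49.2 kcal/mol in electronic energy between the separate, relaxed molecules of the two sides at ωB97X-D/def2-TZVP//B3LYP-D3(BJ)/def2-SVP in the gas phase. The remaining single point has a reaction energy that comes to -51.9 kcal/mol in electronic energy between the separate, relaxed molecules of the two sides at ωB97M-V/def2-TZVP//B3LYP-D3(BJ)/def2-SVP in the gas phase.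

How far does each single point sit from the barrier at the geometry's own level? For the swap of basis set, set against B3LYP-D3(BJ)/def2-SVP, B3LYP-D3(BJ)/6-31G(d)//B3LYP-D3(BJ)/def2-SVP moves the barrier, counted from the separated molecules, by 0.9 kcal/mol: the two values count as about the same; both barriers are in electronic energy in the gas phase. For the next single point, set against B3LYP-D3(BJ)/def2-SVP, M06-2X/6-311+G(d,p)//B3LYP-D3(BJ)/def2-SVP raises the barrier, counted from the separated molecules, by 6.5 kcal/mol; both barriers are in electronic energy in the gas phase. For the first of the pair, set against B3LYP-D3(BJ)/def2-SVP, ωB97X-D/6-311+G(d,p)//B3LYP-D3(BJ)/def2-SVP raises the barrier, counted from the separated molecules, by 9.4 kcal/mol; both barriers are in electronic energy in the gas phase. For its partner, set against B3LYP-D3(BJ)/def2-SVP, ωB97X-D/def2-TZVP//B3LYP-D3(BJ)/def2-SVP raises the barrier, counted from the separated molecules, by 15.3 kcal/mol; both barriers are in electronic energy in the gas phase. And for the remaining single point, set against B3LYP-D3(BJ)/def2-SVP, ωB97M-V/def2-TZVP//B3LYP-D3(BJ)/def2-SVP raises the barrier, counted from the separated molecules, by 12.8 kcal/mol; both barriers are in electronic energy in the gas phase.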